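`C[N+:5]([B-:8](F)(F)[CH2:7][CH:9]=[CH2:2])=[CH2:6]`

A: Boron B8 carries two fluorine atoms and an allyl chain through C7, and it is bonded to N5, which bears a methyl group and a double bond to the methylene end C6: `C[N+:5]([B-:8](F)(F)[CH2:7][CH:9]=[CH2:2])=[CH2:6]>>C[N:5]([B:8](F)F)[CH2:6][CH2:2][CH:9]=[CH2:7]`. The other end of the allyl chain, C2, is a methylene end as well, doubly bonded to C9.

B: Which bonds must change?

A: As drawn, C2-C6 forms and C7-B8 breaks. C9-C7 rises to a double bond, while C2-C9 and N5-C6 each drop to a single bond. The formal charges on B8 and N5 are gone in the product.

B: So how would you class it?

A: As drawn, from left to right, this step is a transfer of the allyl group from boron to the imine carbon within the adduct of an allylborane with an imine, over a ring of six, giving an aminoborane.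

B: And the geometry behind the energies?

A: The saddle point and the minima on both sides were optimised at B3LYP-D3(BJ)/def2-SVP, and each other level here is a single point on those structures. At the saddle point the reacting atoms form a ring of six atoms, in a boat.

B: Then two questions are open. How high is the barrier, and how far does that number differ from level to level?

A: Start with the convention. Unless something else is named, barriers are counted from the reactant at its lowest located minimum and given in electronic energy, in the gas phase, at B3LYP-D3(BJ)/def2-SVP. The calculation gives a barrier of 11.4 kcal/mol above the reactant at its lowest located minimum, in electronic energy at B3LYP-D3(BJ)/def2-SVP in the gas phase. For the whole step, the same structures carry a -24.7 kcal/mol reaction energy between the reactant and the product, each at its lowest located minimum, in electronic energy at B3LYP-D3(BJ)/def2-SVP in the gas phase.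

B: Take B3LYP/def2-SVP next, with the same basis set. What comes out?

A: This single point yields a barrier of 13.9 kcal/mol above the reactant at its lowest located minimum, in electronic energy at B3LYP/def2-SVP//B3LYP-D3(BJ)/def2-SVP in the gas phase. Beside it stands a -24.4 kcal/mol reaction energy between the reactant and the product, each at its lowest located minimum, in electronic energy at B3LYP/def2-SVP//B3LYP-D3(BJ)/def2-SVP in the gas phase. Set against B3LYP-D3(BJ)/def2-SVP, B3LYP/def2-SVP//B3LYP-D3(BJ)/def2-SVP raises the barrier, counted from the reactant at its lowest located minimum, by 2.5 kcal/mol; both barriers are in electronic energy in the gas phase.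

B: And ωB97X-D/def2-TZVP, where functional and basis set both differ?

A: There the saddle point lies at a barrier of 14.8 kcal/mol above the reactant at its lowest located minimum, in electronic energy at ωB97X-D/def2-TZVP//B3LYP-D3(BJ)/def2-SVP in the gas phase. The step as a whole comes to a -26.9 kcal/mol reaction energy between the reactant and the product, each at its lowest located minimum, in electronic energy at ωB97X-D/def2-TZVP//B3LYP-D3(BJ)/def2-SVP in the gas phase. Set against B3LYP-D3(BJ)/def2-SVP, ωB97X-D/def2-TZVP//B3LYP-D3(BJ)/def2-SVP raises the barrier, counted from the reactant at its lowest located minimum, by 3.4 kcal/mol; both barriers are in electronic energy in the gas phase.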